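The bonds to be made and broken carry their atom labels in the drawn reaction: `FC(F)c1ccc([C:8]#[N+:5][S-:6])cc1.Cl[C:3]#[CH:4]>>FC(F)c1ccc(-[c:8]2[n:5][s:6][c:3](Cl)[cH:4]2)cc1`. The step drawn here, read from left to right, is a 1,3-dipolar cycloaddition of a nitrile sulfide to an alkyne.

Two bonds form, C8-C4 and S6-C3, and the drawing has no bond that breaks. On the left stands the nitrile sulfide `FC(F)c1ccc([C:8]#[N+:5][S-:6])cc1`. Its reacting chain runs out of the benzene ring through C8 to N5 and ends at S6. N5 carries a formal plus charge and S6 a formal minus charge. The benzene ring bears a difluoromethyl group at the position opposite C8. Beside this molecule stands chloroethyne, `[CH:4]#[C:3]Cl`, an alkyne whose two carbons are C3 and C4. C3 bears the chlorine and C4 bears the hydrogen, so the two ends of this alkyne differ. On the right stands `FC(F)c1ccc(-[c:8]2[cH:4][c:3](Cl)[s:6][n:5]2)cc1`, a neutral isothiazole. An isothiazole is a five-membered ring of three carbons, one nitrogen and one sulfur. Here the ring runs from C8 to N5, on to S6, then to C3 and C4, and closes back at C8. The new bond C8-C4 joins the carbon that bears the benzene ring to the hydrogen-bearing end of the alkyne. The new bond S6-C3 joins the sulfur to the chlorine-bearing end. C8-N5 and C4-C3, each drawn triple on the left, are ring bonds on the right.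

The energies are electronic, in the gas phase; both levels are run on one set of geometries, from B3LYP-D3(BJ)/def2-SVP; each reaction energy is taken between the separate, relaxed molecules of the two sides. This step's reaction energy is -84.6 kcal/mol at B3LYP-D3(BJ)/def2-SVP and -91.5 kcal/mol at ωB97M-V/def2-TZVP, a shift of -6.9 kcal/mol. Among the 396 steps counted for this class, shifts run from -8.3 kcal/mol to -4.7 kcal/mol in eight cases of ten, with a median of -6.5 kcal/mol; this step is among those counted and lies inside that span. For a further step of this class, take 6.5 kcal/mol off the value at B3LYP-D3(BJ)/def2-SVP, and the result estimates its reaction energy at ωB97M-V/def2-TZVP, give or take 1.8 kcal/mol (how far the span above reaches from its median); what the margin covers is the shift's spread among the counted steps, not the error of either level. This step by the rule: -84.6 kcal/mol less 6.5 kcal/mol comes to -91.1 kcal/mol; the value computed at ωB97M-V/def2-TZVP is -91.5 kcal/mol, a gap of 0.4 kcal/mol, inside the margin.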